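`COC(=O)C[C:2](=[CH2:4])[CH2:3][O:1][C:5](C)=[S:8]`

The middle allyl carbon C2 carries a side chain: one methylene group ending in a methyl ester. Two further carbons stand on C2: the terminal methylene C4, double-bonded to it, and the methylene C3, which bears O1. O1 leads on to C5, and C5 bears a methyl group and a double bond to the sulfur S8. The reaction as drawn is `COC(=O)C[C:2](=[CH2:4])[CH2:3][O:1][C:5](C)=[S:8]>>COC(=O)C[C:2]([CH2:4][S:8][C:5](C)=[O:1])=[CH2:3]`. The reactant is an allyl ester in which sulfur takes the place of the usual carbonyl oxygen, with the allyl part attached through O1.

In the step as drawn, S8 reaches across to the other end of the allyl part: S8-C4 forms and O1-C3 breaks. The atoms O1, C3, C2, C4, S8 and C5 make up the ring of six in which the bonds change. Along the carbon side of that ring, C2-C4 drops to a single bond and C3-C2 rises to a double bond. On the other side, S8-C5 drops to a single bond and C5-O1 rises to a double bond. The product has a carbonyl group at C5, its allyl part is attached through sulfur at C4, and C3 is the new terminal methylene.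

A card (the numbers of one class's reactions, counted together) of this reaction's class rests on 34 reactions that we have computed ourselves; each is, as drawn, a [3,3] rearrangement of an O-allylic thiono compound to the S-allylic thiolo compound, drawn as one step; without exception they start from an O-allyl thionoacetate with a group on the middle carbon of the allyl part; of each the card counts the path that passes through a chair-shaped saddle point. Measured from the minimum at the reactant end of the path, every barrier here is an electronic energy at ωB97M-V/def2-TZVP//B3LYP-D3(BJ)/def2-SVP in the gas phase. The card's median barrier is 33.3 kcal/mol, and eight of ten of its barriers lie between 32.5 kcal/mol and 35.9 kcal/mol. On its own members, one left out at a time, the card's estimate errs by 1.5 kcal/mol on the mean and stays within two kcal/mol for 76% of them. For this reaction, left out of the count, the card says 33.2 kcal/mol. This reaction's own calculation finds a barrier of 33.5 kcal/mol. Held against the range that eight in ten of the card's barriers fill, this barrier lies inside it. The estimate came out 0.3 kcal/mol too low, a miss smaller than the card's mean error of 1.5 kcal/mol. At the saddle point, in eight of ten of the card's reactions S8-C4 measures between 2.55 Å and 2.63 Å; the card's estimate is 2.59 Å, the calculated length 2.60 Å; in eight of ten of the card's reactions O1-C3 measures between 1.88 Å and 1.91 Å; the card's estimate is 1.89 Å, the calculated length 1.91 Å.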